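`Fc1ccccc1[C:6]#[N+:2][S-:4].FC(F)(F)[C:7]#[CH:8]`

What does replacing the trifluoromethyl group on C7 of the alkyne by a methoxy group do to the barrier and to the transition state of this cycloaddition?

Both reactions start from the same dipole, `Fc1ccccc1[C:6]#[N+:2][S-:4]`, in which C6 carries an ortho-fluorophenyl ring and is joined through N2 to S4. Its partner is a terminal alkyne: `[CH:8]#[C:7]C(F)(F)F` in the trifluoromethyl member, `[CH:8]#[C:7]OC` in the methoxy member. In both alkynes C8 bears a hydrogen and C7 bears the group that varies. The reaction joins C6 to C7 and S4 to C8, and a ring closes through N2. The varied group therefore stands directly on an atom that gains a bond.

From the structures the forecaster expected the dipole to act as a nucleophile through its sulfur. It reasoned that the trifluoromethyl group would lower the alkyne's empty orbital and polarize the triple bond toward an electrophilic C8. The forecaster reasoned that the oxygen lone pair of the methoxy group would raise the alkyne's orbitals and weaken the interaction with the dipole. Repulsion between the two partners should grow in that case. The forecaster concluded that the trifluoromethyl member would have the lower barrier, and it guessed how wide the gap would be.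

What follows is electronic energy at ωB97M-V/def2-TZVP on geometries from B3LYP-D3(BJ)/def2-SVP in the gas phase wherever nothing else is named, with each barrier counted from the separated molecules. The blind forecast that the trifluoromethyl member would have the lower barrier holds: the barrier in electronic energy above the separated molecules at ωB97M-V/def2-TZVP//B3LYP-D3(BJ)/def2-SVP in the gas phase for the trifluoromethyl member, 6.3 kcal/mol, is lower than that for the methoxy member, 11.6 kcal/mol. As to the size of the difference, the blind forecast of 4.0 kcal/mol for the gap by which the trifluoromethyl member would lie below the other, both barriers taken in electronic energy above the separated molecules at ωB97M-V/def2-TZVP//B3LYP-D3(BJ)/def2-SVP in the gas phase, came out 1.3 kcal/mol too small, which counts as a hit. In the calculation, the barrier in electronic energy above the separated molecules at ωB97M-V/def2-TZVP//B3LYP-D3(BJ)/def2-SVP in the gas phase of the methoxy member lies 5.3 kcal/mol above that of the trifluoromethyl member.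

The transition states come next, and they need one convention. By bond order is meant the Wiberg bond order in the IAO basis, at B3LYP-D3(BJ)/def2-SVP.

The varied group stands on C7. The next bond to ask about is C6-C7, the one that C7 makes to the dipole. C6-C7 at the transition state of the trifluoromethyl member, 2.41 Å, is longer than that bond at the transition state of the methoxy member, 2.27 Å. The other new bond, S4-C8, joins the hydrogen-bearing end of the alkyne to the sulfur of the dipole. S4-C8 at the transition state of the methoxy member, 2.77 Å, is longer than that bond at the transition state of the trifluoromethyl member, 2.61 Å.

How far have these two bonds come? The mean share of their change in bond order that the two forming bonds have made at the transition state of the trifluoromethyl member, 19%, and that at the transition state of the methoxy member, 19%, are about the same. The transition state is early in both members. How evenly do the two bonds change within each transition state? The synchronicity at the transition state of the trifluoromethyl member, 0.84, is smaller than that at the transition state of the methoxy member, 1.00, and at the transition state of the methoxy member, S4-C8 and C6-C7 are about equally far along.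

Where does the step end? Both members close the isothiazole ring. The reaction energy in electronic energy between the separate, relaxed molecules of the two sides at ωB97M-V/def2-TZVP//B3LYP-D3(BJ)/def2-SVP in the gas phase for the methoxy member, -92.7 kcal/mol, is lower than that for the trifluoromethyl member, -91.6 kcal/mol.

Does the S4-C8 distance at the transition state go along with the barrier?

In this pair the lower barrier in electronic energy above the separated molecules at ωB97M-V/def2-TZVP//B3LYP-D3(BJ)/def2-SVP in the gas phase goes with the shorter S4-C8 distance at the transition state.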